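`CC[CH:2]=[N+:6]=[N-:8].FC(F)[C:7]#[CH:9]>>CC[C@H:2]1[N:6]=[N:8][C:7](C(F)F)=[CH:9]1`

`[CH2:2]=[N+:6]=[N-:8].FC(F)[C:7]#[CH:9]>>FC(F)[C:7]1=[CH:9][CH2:2][N:6]=[N:8]1`

Taken from left to right as drawn, the one reaction is a 1,3-dipolar cycloaddition of a diazo compound to an alkyne and so is the other.

Both members have the same alkyne on the left-hand side, with a difluoromethyl group on C7 and a hydrogen on the terminal carbon C9. Both also have the same diazo unit, in which C2 is double-bonded to N6 and N6 is double-bonded to N8, with a positive formal charge on N6 and a negative one on N8. Each right-hand side is a single molecule, a ring of five atoms in the sequence C2, N6, N8, C7, C9. It has two bonds that the left-hand side lacks: C2-C9 forms and N8-C7 forms. No bond between two of these atoms is lost outright. C2-N6 drops to a single bond, C7-C9 is a triple bond on the left-hand side and a double bond on the right-hand side, and the formal charges on N6 and N8 are gone. The one group that is changed is the ethyl group of the ethyl member, which is a hydrogen in the hydrogen member. It sits on C2, an atom whose bonds change, on the left-hand side and on the right-hand side, where C2 is a ring atom bonded to N6 and C9.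

Two reaction energies within 1.0 kcal/mol of each other are too close to call; otherwise the more negative one is named as the lower; what is compared throughout is the electronic reaction energy in the gas phase; either member's reaction energy is a difference between the separate, relaxed molecules of the two sides: right-hand side less left-hand side; reactants and products keep the structures optimised at B3LYP-D3(BJ)/def2-SVP, at whichever level their energy is computed.

At M06-2X/def2-TZVP, -58.2 kcal/mol is computed as the reaction energy of the ethyl member, -56.6 kcal/mol as that of the hydrogen member: a difference of 1.6 kcal/mol, and the ethyl member lies lower.

At ωB97M-V/def2-TZVP the ethyl member shows a reaction energy of -62.7 kcal/mol, the hydrogen member one of -60.7 kcal/mol: a difference of 2.0 kcal/mol, and the ethyl member lies lower.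

The hydrogen member's reaction energy less the ethyl member's equals the energy of an exchange on paper, in which the hydrogen member's reaction runs forwards and the ethyl member's backwards.

The shifts from M06-2X/def2-TZVP to ωB97M-V/def2-TZVP are -4.5 kcal/mol (the ethyl member) and -4.1 kcal/mol (the hydrogen member); the difference reads +1.6 kcal/mol at M06-2X/def2-TZVP and +2.0 kcal/mol at ωB97M-V/def2-TZVP and so changes by 0.4 kcal/mol.

In this class, where 329 pairs of 315 reactions are counted, one reaction energy shifts by 5.1 kcal/mol and a pair's difference by 0.4 kcal/mol (median sizes); in eight pairs out of ten the difference changes by 0.7 kcal/mol at most; for the 261 pairs that can be ranked at M06-2X/def2-TZVP, the ranking at ωB97M-V/def2-TZVP is the same in 254, reversed in none and too close to call in 7; this pair was itself counted.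

If the pair is a new one of this class, estimate the difference at ωB97M-V/def2-TZVP by the one at M06-2X/def2-TZVP; eight times out of ten the two lie within 0.7 kcal/mol; the ranking is kept in 254 of 261 ranked pairs; single reaction energies are shifted at least twice as much, 5.1 kcal/mol against 0.4 kcal/mol in the median; whether either level is right in itself, these counts do not say.

Held against that rule, this pair's difference changes by 0.4 kcal/mol, within the rule's 0.7 kcal/mol; the ethyl member stays the lower member, at M06-2X/def2-TZVP and at ωB97M-V/def2-TZVP.

How often such an estimate holds was counted on some computed cases of the class; for further cases it may hold less often.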